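I start with the drawing: `CO[C:7]([CH:8]=[CH2:2])=[CH2:9].[CH2:1]=[CH2:4]>>CO[C:7]1=[CH:8][CH2:2][CH2:1][CH2:4][CH2:9]1`. A methoxy group sits on C7. C7 also carries C8 and C9, and it holds C9 by a double bond. C8 carries one hydrogen and holds C2 by a double bond. C2 and C9 are methylene ends, with C8 and C7 between them. The methoxy group therefore stands on an inner carbon of that four-carbon chain, directly next to the methylene end C9. The other molecule is only C1 and C4, joined by a double bond, and it carries no group at all.

Now I match the ends. C2 meets C1, and C9 meets C4. C2-C1 forms. C9-C4 forms. That makes two new bonds, so a ring closes. I count its atoms in the product: C7, C8, C2, C1, C4, C9, six in all. C7-C8 rises to a double bond. C2-C8 drops to a single bond. C7-C9 drops to a single bond. C1-C4 drops to a single bond. The methoxy group stays on C7, now a ring carbon.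

As drawn, from left to right, this step is a Diels-Alder reaction.

I settle the ground next. The saddle point and the minima on both sides were optimised at B3LYP-D3(BJ)/def2-SVP, and every other level here is a single point on those structures. Two things are open. Which way does each level shift the barrier, and by how much? How high is the barrier at each one?

Barriers are counted from the separated molecules; unless something else is named they are given in electronic energy, in the gas phase, at B3LYP-D3(BJ)/def2-SVP.

I take M06-2X/def2-TZVP now. Set against B3LYP-D3(BJ)/def2-SVP, M06-2X/def2-TZVP//B3LYP-D3(BJ)/def2-SVP raises the barrier, counted from the separated molecules, by 5.2 kcal/mol, both in electronic energy in the gas phase. Next I turn to another functional and keep the basis set of the geometry's own level. Set against B3LYP-D3(BJ)/def2-SVP, ωB97X-D/def2-SVP//B3LYP-D3(BJ)/def2-SVP raises the barrier, counted from the separated molecules, by 4.0 kcal/mol, both in electronic energy in the gas phase. Then I stay with that functional and take the basis set of the first single point. Set against B3LYP-D3(BJ)/def2-SVP, ωB97X-D/def2-TZVP//B3LYP-D3(BJ)/def2-SVP raises the barrier, counted from the separated molecules, by 6.5 kcal/mol, both in electronic energy in the gas phase.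

Now the heights themselves, in the same order of levels. Keeping the structures of the saddle point and of the minima on both sides as B3LYP-D3(BJ)/def2-SVP gave them, the barrier in electronic energy above the separated molecules in the gas phase is 18.6 kcal/mol at B3LYP-D3(BJ)/def2-SVP, 23.8 kcal/mol at M06-2X/def2-TZVP, 22.5 kcal/mol at ωB97X-D/def2-SVP and 25.1 kcal/mol at ωB97X-D/def2-TZVP.

One question remains: what energy separates the two sides of the drawing? I begin with a reaction energy in electronic energy between the separate, relaxed molecules of the two sides at B3LYP-D3(BJ)/def2-SVP in the gas phase that comes to -48.7 kcal/mol. Next comes a reaction energy in electronic energy between the separate, relaxed molecules of the two sides at M06-2X/def2-TZVP//B3LYP-D3(BJ)/def2-SVP in the gas phase that comes to -46.8 kcal/mol. After that I read a reaction energy in electronic energy between the separate, relaxed molecules of the two sides at ωB97X-D/def2-SVP//B3LYP-D3(BJ)/def2-SVP in the gas phase that comes to -55.8 kcal/mol. The last single point leaves me with a reaction energy in electronic energy between the separate, relaxed molecules of the two sides at ωB97X-D/def2-TZVP//B3LYP-D3(BJ)/def2-SVP in the gas phase that comes to -48.8 kcal/mol.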